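Two groups stand next to the reacting atoms in the drawing, a propyl chain on one reactant and a thiazole ring on the other: `CCC[C:8]#[N+:2][S-:9].c1csc([CH:5]=[CH2:6])n1>>CCC[C:8]1=[N:2][S:9][CH2:6][C@@H:5]1c1nccs1`. The step drawn here, read from left to right, is a 1,3-dipolar cycloaddition of a nitrile sulfide to an alkene.

On the left, `CCC[C:8]#[N+:2][S-:9]` is the nitrile sulfide: C8 bears the propyl chain and is drawn triple-bonded to N2, which carries a formal positive charge, while S9 carries a formal negative charge. Its partner `[CH2:6]=[CH:5]c1nccs1` is the alkene, a vinyl group on thiazole. C5 is the inner alkene carbon: it bears one hydrogen and the thiazole ring, joined through the ring carbon that lies between sulfur and nitrogen. C6 is the outer alkene carbon, a methylene end with no other substituent. On the right stands a single molecule, `CCC[C:8]1=[N:2][S:9][CH2:6][C@@H:5]1c1nccs1`, which holds a five-membered ring of three carbons, one nitrogen and one sulfur. Two bonds form: C8-C5 joins the propyl-bearing carbon to the thiazole-bearing carbon, and S9-C6 joins sulfur to the methylene end. No bond is lost outright. C5-C6 drops to a single bond, C8-N2 is drawn double in the product, and the formal charges on N2 and S9 are gone. C5 is a stereocentre in the product, drawn as a single configuration.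

Both reaction energies are differences between the separate, relaxed molecules of the two sides, product side less reactant side; a single level serves throughout, B3LYP-D3(BJ)/def2-SVP in the gas phase, for geometries and harmonic frequencies too; the class is one in which two molecules become one; free energies are for ideal gases at 298.15 K, each species at 1 atm. The correction of this step is +17.7 kcal/mol: its reaction energy is -42.1 kcal/mol in electronic energy and -24.4 kcal/mol in free energy. +15.1 kcal/mol is the entropy term by itself: two freely moving molecules have become one, which trades translation and rotation for vibration; the rest of the correction, +2.6 kcal/mol, is zero-point energy and thermal enthalpy. Whatever the class, over 22,021 computed steps in which two molecules become one, the largest with 28 non-hydrogen atoms, the corrections have their median at +18.1 kcal/mol; +16.1 kcal/mol to +19.7 kcal/mol holds four in five; without a class to go by, the estimate is the electronic reaction energy plus 18.1 kcal/mol, give or take 2.0 kcal/mol. That count is mostly of cycloadditions, though, and a whole class of any kind can lie outside its margin, often at about 15 kcal/mol. In this class by itself 792 steps are counted: a median correction of +17.5 kcal/mol, with four in five from +16.2 kcal/mol to +18.8 kcal/mol; this step lies inside that range. The class's rule gives a further step's reaction energy in free energy as its electronic reaction energy plus 17.5 kcal/mol, give or take 1.3 kcal/mol, as far as that range reaches from the median; it is the correction's spread that the margin measures: how accurate the reaction energy is at this level is another matter. The coarser rule, worked on this step, gives -24.0 kcal/mol where the calculation has -24.4 kcal/mol: 0.4 kcal/mol apart, inside the coarser rule's margin of 2.0 kcal/mol. With the class's median instead, -42.1 kcal/mol plus 17.5 kcal/mol makes -24.6 kcal/mol, 0.2 kcal/mol away from the computed -24.4 kcal/mol, inside the class's margin of 1.3 kcal/mol; of the two the class's rule lands nearer. B3LYP-D3(BJ)/def2-SVP puts this step's electronic reaction energy too high: on the same geometries ωB97M-V/def2-TZVP gives -49.2 kcal/mol.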